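`Clc1ccc(C[S:9][O:5][CH2:4][C:8]#[CH:3])cc1`

The sulfur atom S9 carries a para-chlorobenzyl group and is bonded to oxygen O5, and O5 in turn is bonded to the methylene carbon C4. Next to C4 stands the alkyne carbon C8, and the triple bond runs from C8 to the terminal carbon C3, which bears one hydrogen. The reaction as drawn is `Clc1ccc(C[S:9][O:5][CH2:4][C:8]#[CH:3])cc1>>Clc1ccc(C[S@:9]([CH:3]=[C:8]=[CH2:4])=[O:5])cc1`. As drawn, from left to right, this step is a [2,3]-sigmatropic rearrangement of a propargylic sulfenate to an allenyl sulfoxide. Reading the two sides, C3-S9 forms and C4-O5 breaks. The triple bond between C3 and C8 is drawn as a double bond on the right. The bond between C8 and C4, single on the left, is drawn double on the right as well, so C8 becomes the central carbon of the allene. O5 stays on S9, and that bond too is single on the left and double on the right. At the transition state the reacting atoms S9, O5, C4, C8 and C3 form a ring of five.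

The forecaster reasoned that a weak sulfur-oxygen single bond would give way to a strong and polar one in the sulfoxide, so the product should lie well below the reactant. The transition state should then resemble the reactant and come early. The forecaster judged that the rearrangement should run readily, and it reasoned from that to a figure for the barrier. The forecaster pictured the sulfur lone pair donating into the alkyne as the oxygen pulled away from carbon. The forecaster expected the two bonds to change together in a single motion. The path should then run in one smooth stage through its single transition state.

Unless something else is named, an energy here is an electronic energy at B3LYP-D3(BJ)/def2-SVP in the gas phase, and a barrier is counted from the minimum at the reactant end of the path. By bond order is meant the Wiberg bond order in the IAO basis, by charge the IAO charge. Where on the path does the transition state lie? The transition state lies at 44% of the stretch of the path in which the bonds change. The climb to that point comes out as a barrier of 23.3 kcal/mol in electronic energy above the minimum at the reactant end of the path at ωB97M-V/def2-TZVP//B3LYP-D3(BJ)/def2-SVP in the gas phase. For the path itself, the climb stands at a barrier of 21.2 kcal/mol in electronic energy above the minimum at the reactant end of the path at B3LYP-D3(BJ)/def2-SVP in the gas phase. The blind forecast of 18.0 kcal/mol for the barrier in electronic energy above the minimum at the reactant end of the path at B3LYP-D3(BJ)/def2-SVP in the gas phase lies 3.2 kcal/mol under the calculated value. On the position of this saddle point, the blind forecast that the transition state would be early does not hold: the two forming and breaking bonds have made 46% of their change in bond order at the transition state, on average: by that measure (under 40% early, over 60% late) it is central; where it lies on the way, in per cent of the stretch, is another measure. Regarding the profile as a whole, the blind forecast that the path would run in one stage holds: the path has a single stage.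

Attention goes next to C3-S9 and C4-O5: 51% into the stretch of the path in which the bonds change, the electronic energy at B3LYP-D3(BJ)/def2-SVP in the gas phase stands at 20.5 kcal/mol above the minimum at the reactant end of the path; C3-S9 is 2.24 Å long (bond order 0.48), C4-O5 is 1.96 Å long (0.40). Do the two bonds change together or one after the other? C3-S9 and C4-O5 are about equally far along at the transition state. C3-S9 reaches half of its change at 46% of the stretch of the path in which the bonds change, and C4-O5 reaches half of its change at 46% of that stretch. The blind forecast that the two bonds would change together along the path is left without a verdict here.

Further on, attention stays on C3-S9 and C4-O5: 98% into the stretch of the path in which the bonds change, the electronic energy at B3LYP-D3(BJ)/def2-SVP in the gas phase stands at 7.1 kcal/mol above the minimum at the reactant end of the path; C3-S9 is 1.87 Å long (bond order 0.78), C4-O5 is 2.73 Å long (0.05). The point at 98% of that stretch is not the path's end: its energy stands 5.3 kcal/mol above the minimum at the product end of the path. The calculation gives a reaction energy in electronic energy between the minima at the two ends of the path at B3LYP-D3(BJ)/def2-SVP in the gas phase that comes to 1.8 kcal/mol. The def2-SVP basis is too small for the bonds of oxidised sulfur. B3LYP-D3(BJ)/def2-SVP puts this step's reaction energy too high: on the same geometries ωB97M-V/def2-TZVP gives -4.9 kcal/mol. In electronic energy the step is therefore downhill, not uphill.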